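The bonds that this step has to make and break carry their atom labels in `CC(N)(O[CH:7](C)C)[C:4](C)=[O:9]>>CC1(N)O[C:7](C)(C)[C:4]1(C)[OH:9]`. Steps of two public data sets, computed anew, with the same pattern of forming, breaking and order-changing bonds between the same elements make up its class. C7-C4 and O9-H7 form, C7-H7 breaks, and C4-O9 drops to a single bond. The reactant is a single open-chain molecule, a methyl ketone with an ether oxygen two bonds away from its carbonyl carbon. C4 is that carbonyl carbon: it bears O9 through a double bond, one methyl group, and a neighbouring carbon that carries no label. This neighbouring carbon bears a methyl group, an amino group and the ether oxygen. The ether oxygen leads on to C7, the carbon of an isopropyl group, which bears two methyl groups and H7, its one hydrogen. C4 and C7 have two atoms between them along the chain, the unlabelled carbon and the ether oxygen, and no bond joins them in the reactant. H7 passes from C7 to O9 in the same step in which C7-C4 forms. At the saddle point C7, H7, O9 and C4 are the reacting atoms, and they form a ring of four atoms. The product holds a new ring, an oxetane, made up of C4, C7, the ether oxygen and the unlabelled carbon. C4 now bears a hydroxyl group, O9 with the former H7, beside its methyl group, and C7 bears C4, the ether oxygen and its two methyl groups. Counted from the minimum at the reactant end of the path: electronic energies, gas phase, geometries from B3LYP-D3(BJ)/def2-SVP throughout. This step's barrier reads 83.4 kcal/mol at M06-2X/def2-TZVP and 82.5 kcal/mol at ωB97M-V/def2-TZVP, a move by -0.9 kcal/mol. For that change the class's median is -0.4 kcal/mol over 95 steps computed alike; eight of ten lie between -1.8 kcal/mol and +0.6 kcal/mol; this step lies inside that span. A small median move, -0.4 kcal/mol: what counts on a next step of this class computed alike is the allowance, 1.4 kcal/mol around the barrier at M06-2X/def2-TZVP with the median added: it held in eight of ten or more of these steps. This step's own sum, 83.0 kcal/mol, misses its barrier at ωB97M-V/def2-TZVP by 0.5 kcal/mol: within the allowance; without the median added the miss is 0.9 kcal/mol; this step is one of the 95 steps counted.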